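For the step `C[O:2]/[C:9](C)=N\[CH:3]=[C:6](/C)O>>C[O:2][C:6](C)(O)[CH:3]1N=[C:9]1C`, what barrier and what reaction energy does each available level of theory give, and how far does each level shift the barrier from the value at the level of the geometry?

C9-C3 and C6-O2 have to form, C9-O2 has to break, and C6-C3 drops to a single bond. Reading the two structures side by side, the methoxy oxygen O2 starts on C9 and ends on C6, which also carries a methyl group and a hydroxy group in both structures. C3 is bonded to the nitrogen in both structures, and the new bond to C9 closes a three-membered ring of C3, the nitrogen and C9, with the double bond between the nitrogen and C9 kept as drawn. All of these changes belong to the same step, and at its saddle point the reacting atoms C9, C3, C6 and O2 form a ring of four atoms.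

The saddle point and the minima on both sides were optimised at B3LYP-D3(BJ)/def2-SVP. Every other level here is a single point on those geometries. How high is the saddle point above the reactant, what separates the two ends of the path, and what do the other levels give for the same structures?

What follows is electronic energy at B3LYP-D3(BJ)/def2-SVP in the gas phase wherever nothing else is named, with each barrier counted from the minimum at the reactant end of the path. The calculation gives a 73.6 kcal/mol barrier in electronic energy above the minimum at the reactant end of the path at B3LYP-D3(BJ)/def2-SVP in the gas phase. For the whole step, the computed value is a 19.6 kcal/mol reaction energy in electronic energy between the minima at the two ends of the path at B3LYP-D3(BJ)/def2-SVP in the gas phase.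

The next level to take is M06-2X/def2-TZVP. The saddle point now stands at a 74.1 kcal/mol barrier in electronic energy above the minimum at the reactant end of the path at M06-2X/def2-TZVP//B3LYP-D3(BJ)/def2-SVP in the gas phase. The whole step comes to a 13.7 kcal/mol reaction energy in electronic energy between the minima at the two ends of the path at M06-2X/def2-TZVP//B3LYP-D3(BJ)/def2-SVP in the gas phase. How far does this barrier lie from the starting value? Set against B3LYP-D3(BJ)/def2-SVP, M06-2X/def2-TZVP//B3LYP-D3(BJ)/def2-SVP moves the barrier, counted from the minimum at the reactant end of the path, by 0.5 kcal/mol, which counts as about the same, both in electronic energy in the gas phase.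

The remaining level is ωB97M-V/def2-TZVP. Its single points on the same structures yield a 71.6 kcal/mol barrier in electronic energy above the minimum at the reactant end of the path at ωB97M-V/def2-TZVP//B3LYP-D3(BJ)/def2-SVP in the gas phase. For the whole step, they yield a 13.8 kcal/mol reaction energy in electronic energy between the minima at the two ends of the path at ωB97M-V/def2-TZVP//B3LYP-D3(BJ)/def2-SVP in the gas phase. The same question applies to this barrier: what is its shift? Set against B3LYP-D3(BJ)/def2-SVP, ωB97M-V/def2-TZVP//B3LYP-D3(BJ)/def2-SVP lowers the barrier, counted from the minimum at the reactant end of the path, by 1.9 kcal/mol, both in electronic energy in the gas phase.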